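I look at the drawing first: `Cl[C:9]([CH:1]=[C:5]=[O:8])=[O:4].O=[N+]([O-])c1cccc([CH:2]=[O:10])c1>>O=[N+]([O-])c1cccc([C@H:2]2[O:4][C:9](Cl)=[CH:1][C:5](=[O:8])[O:10]2)c1`. Chlorine sits on C9. C9 also carries the acyl oxygen O4 and is joined to C1, which bears one hydrogen. C5 is the central ketene carbon, with C1 on one side and O8 on the other. On the other partner, the aldehyde carbon C2 carries O10 and an aryl ring with a nitro group in the meta position.

As drawn, from left to right, this step is a [4+2] cycloaddition of an alpha-oxoketene with a carbonyl compound to a 1,3-dioxin-4-one.

I read the changes off the two sides. Two bonds must form: O4-C2 and C5-O10. C2-O10 drops to a single bond. O4-C9 drops to a single bond. C1-C5 drops to a single bond. C9-C1 rises to a double bond. The product holds a six-membered ring.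

Here is what a forecaster expected from the structures alone. The forecaster reasoned that C5 would be strongly electrophilic. It reasoned that the lone pair of O10 should attack in the ketene plane at little distortion penalty. The forecaster thought the nitro group would reduce that lone pair's availability and raise the barrier somewhat. It expected the same group to make C2 a readier target for O4. It expected the chlorine on C9 to keep the ketene electrophilic. The forecaster argued that trading the pi bonds of ketene and aldehyde for two sigma bonds should be clearly downhill. It expected the new ester and enol ether to be part of that gain.

Now I fix the count. Barriers are counted from the separated molecules; unless something else is named they are given in electronic energy, in the gas phase, at ωB97M-V/def2-TZVP//B3LYP-D3(BJ)/def2-SVP.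

I commit to the first number. The calculation arrives at a barrier in electronic energy above the separated molecules at ωB97M-V/def2-TZVP//B3LYP-D3(BJ)/def2-SVP in the gas phase that comes to 5.4 kcal/mol. The blind forecast of 12.0 kcal/mol for the barrier in electronic energy above the separated molecules at ωB97M-V/def2-TZVP//B3LYP-D3(BJ)/def2-SVP in the gas phase lies 6.6 kcal/mol over the calculated value.

Next I walk through the kinds of energy. Zero-point energy is the vibrational energy that a molecule keeps even at absolute zero. Adding it, I reach a barrier in electronic energy with zero-point energy above the separated molecules at ωB97M-V/def2-TZVP//B3LYP-D3(BJ)/def2-SVP in the gas phase that comes to 7.2 kcal/mol. Enthalpy comes next, with a barrier in enthalpy above the separated molecules at ωB97M-V/def2-TZVP//B3LYP-D3(BJ)/def2-SVP in the gas phase that comes to 6.6 kcal/mol. For free energy I write down a barrier in free energy (harmonic, 1 atm) above the separated molecules at ωB97M-V/def2-TZVP//B3LYP-D3(BJ)/def2-SVP in the gas phase that comes to 20.1 kcal/mol. With the low modes treated apart, I have a barrier in free energy (low modes after Grimme, 1 atm) above the separated molecules at ωB97M-V/def2-TZVP//B3LYP-D3(BJ)/def2-SVP in the gas phase that comes to 21.4 kcal/mol. The standard state is my last switch, and it brings a barrier in free energy (harmonic, 1 M) above the separated molecules at ωB97M-V/def2-TZVP//B3LYP-D3(BJ)/def2-SVP in the gas phase that comes to 18.2 kcal/mol. The same switch on the low-mode treatment brings a barrier in free energy (low modes after Grimme, 1 M) above the separated molecules at ωB97M-V/def2-TZVP//B3LYP-D3(BJ)/def2-SVP in the gas phase that comes to 19.5 kcal/mol.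

Now I move the zero to the other starting point. There I get a barrier in electronic energy above the complex of the two partners at ωB97M-V/def2-TZVP//B3LYP-D3(BJ)/def2-SVP in the gas phase that comes to 11.5 kcal/mol. The free energy from that zero shows a barrier in free energy (low modes after Grimme, 1 atm) above the complex of the two partners at ωB97M-V/def2-TZVP//B3LYP-D3(BJ)/def2-SVP in the gas phase that comes to 13.9 kcal/mol. Then I ask how far apart the two zeros lie. Counted from the complex of the two partners the barrier in electronic energy at B3LYP-D3(BJ)/def2-SVP in the gas phase is 8.1 kcal/mol higher than counted from the separated molecules. The depth of the complex is no sharp number here: in a double-zeta basis close partners borrow each other's basis functions, and that lowers both the complex and the transition state by a few kcal/mol against the separated molecules.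

Last, I ask where the step leads. The path ends with a reaction energy in electronic energy between the minima at the two ends of the path at ωB97M-V/def2-TZVP//B3LYP-D3(BJ)/def2-SVP in the gas phase that comes to -11.8 kcal/mol. I also note a reaction energy in electronic energy between the minima at the two ends of the path at B3LYP-D3(BJ)/def2-SVP in the gas phase that comes to -8.2 kcal/mol. The two sides show a reaction energy in electronic energy between the separate, relaxed molecules of the two sides at ωB97M-V/def2-TZVP//B3LYP-D3(BJ)/def2-SVP in the gas phase that comes to -18.0 kcal/mol. The blind forecast of -21.0 kcal/mol for the reaction energy in electronic energy between the separate, relaxed molecules of the two sides at ωB97M-V/def2-TZVP//B3LYP-D3(BJ)/def2-SVP in the gas phase lies 3.0 kcal/mol under the calculated value.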